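The question is how the reaction `C[c:1]1[n:6][n:11][cH:3][n:4][n:10]1.COB(OC)/[CH:9]=[CH:2]/C>>COB(OC)[C@@H:9]1[C@:1]2(C)[N:6]=[N:11][C@@H:3]([N:4]=[N:10]2)[C@H:2]1C` runs along its path, where its transition state lies and how high its barrier is.

The bonds that have to be made are C1-C9 and C3-C2. C9-C2 drops to a single bond. In the ring, C1-N6, C1-N10, N11-C3 and N4-C3 each drop to a single bond, and N6-N11 and N10-N4 each rise to a double bond. As drawn, from left to right, this step is a Diels-Alder reaction of an azine with an alkene.

The azine `C[c:1]1[n:6][n:11][cH:3][n:4][n:10]1` is a six-membered ring of four nitrogen atoms and two carbon atoms. Its two carbons, C1 and C3, stand opposite each other: C1 bears the methyl group and C3 a hydrogen. C1 sits between N6 and N10, and C3 between N11 and N4. N6 is bonded to N11 and N4 to N10, so the ring holds two pairs of nitrogen atoms. The alkene `C/[CH:2]=[CH:9]/B(OC)OC` carries the boron atom with its two methoxy groups on C9 and a methyl group on C2. Nothing is lost from either partner: the product holds every atom of both. In the drawn product `COB(OC)[C@H:9]1[C@H:2](C)[C@H:3]2[N:11]=[N:6][C@:1]1(C)[N:10]=[N:4]2`, C1 and C3 are the bridgeheads, linked by three bridges: C9-C2, N6-N11 and N10-N4. The boron stays on C9 and the methyl group on C2.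

What follows is electronic energy at B3LYP-D3(BJ)/def2-SVP in the gas phase wherever nothing else is named, with each barrier counted from the complex of the two partners. By bond order is meant the Wiberg bond order in the IAO basis, by charge the IAO charge.

The atoms to watch along the path are the pairs C1 with C9 and C3 with C2. In the calculation, at 3% of the stretch of the path in which the bonds change the electronic energy at B3LYP-D3(BJ)/def2-SVP in the gas phase is 7.9 kcal/mol above the complex of the two partners, with C1-C9 at 2.66 Å (bond order 0.05), C3-C2 at 2.62 Å (0.06).

Where does the transition state lie? The transition state lies at 54% of the stretch of the path in which the bonds change. Along the path the bonds change in one stage.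

How high is that saddle point? The climb to it comes out as an 18.2 kcal/mol barrier in electronic energy above the complex of the two partners at B3LYP-D3(BJ)/def2-SVP in the gas phase, beside a 19.8 kcal/mol barrier in electronic energy above the complex of the two partners at ωB97M-V/def2-TZVP//B3LYP-D3(BJ)/def2-SVP in the gas phase.

How far have C1-C9 and C3-C2 come at that saddle point? The two forming bonds have made 41% of their change in bond order at the transition state, on average: by that measure (under 40% early, over 60% late) it is central; where it lies on the way, in per cent of the stretch, is another measure.

C1 and C9, and C3 and C2, are again the atoms to look at on the other side of the barrier. At 99% of the stretch of the path in which the bonds change the electronic energy at B3LYP-D3(BJ)/def2-SVP in the gas phase is 4.3 kcal/mol below the complex of the two partners, with C1-C9 at 1.71 Å (bond order 0.84), C3-C2 at 1.61 Å (0.89). At 99% of that stretch the path is not yet at its end: the energy there lies 4.9 kcal/mol above the minimum at the product end of the path. The step has a reaction energy of -9.2 kcal/mol in electronic energy between the minima at the two ends of the path at B3LYP-D3(BJ)/def2-SVP in the gas phase. B3LYP-D3(BJ)/def2-SVP puts this step's reaction energy too high: on the same geometries ωB97M-V/def2-TZVP gives -15.4 kcal/mol.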